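The question: how high is the barrier of the step `N#C[C:9]#[CH:5].C1CO[BH:2]O1>>N#C[C:9](=[CH2:5])[B:2]1OCCO1`, and on what does that number depend? C9-B2 and C5-H2 form, and B2-H2 breaks. C9-C5 is drawn as a triple bond in `[CH:5]#[C:9]C#N` and as a double bond in `[CH2:5]=[C:9](C#N)[B:2]1OCCO1`. C9 carries the cyano group and C5 carries the terminal hydrogen of the alkyne, so the boron atom goes to the substituted carbon and H2 goes to the terminal one, which ends as a methylene end. The borane brings a five-membered ring of one boron, two oxygens and two carbons, and the product keeps that ring. The step drawn here, read from left to right, is a hydroboration of an alkyne by a free monomeric borane, boron and hydrogen adding to one side over four centres.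

What is open is the height of the saddle point between these two ends. From which starting point is it counted? How far does the number move when the level of theory changes on the same structures, and how far in a continuum solvent?

A number needs a convention: unless something else is named, an energy here is an electronic energy at ωB97M-V/def2-TZVP on geometries from B3LYP-D3(BJ)/def2-SVP in the gas phase and a barrier is counted from the separated molecules. The calculation gives a barrier of 37.3 kcal/mol at ωB97M-V/def2-TZVP//B3LYP-D3(BJ)/def2-SVP in the gas phase, in electronic energy, above the separated molecules.

That is one starting point. The two partners also meet in a complex, and this minimum at the reactant end of the path offers another. The same saddle point then carries a barrier of 41.2 kcal/mol at ωB97M-V/def2-TZVP//B3LYP-D3(BJ)/def2-SVP in the gas phase, in electronic energy, above the complex of the two partners. How far apart do the two zeros lie? Counted from the complex of the two partners the barrier in electronic energy at B3LYP-D3(BJ)/def2-SVP in the gas phase is 5.2 kcal/mol higher than counted from the separated molecules. Keep basis-set superposition in mind: with a double-zeta basis, partners that sit close use each other's basis functions, so the complex and the saddle point both come out a few kcal/mol too low relative to the separated molecules.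

Now the level of theory, with the structures held fixed. Level after level on the same structures (the saddle point and the minima on both sides, from B3LYP-D3(BJ)/def2-SVP), the barrier in electronic energy above the separated molecules in the gas phase reads 34.3 kcal/mol at B3LYP-D3(BJ)/def2-SVP, 39.1 kcal/mol at B3LYP-D3(BJ)/def2-TZVP, 27.8 kcal/mol at PBE0-D3(BJ)/def2-SVP and 37.3 kcal/mol at ωB97M-V/def2-TZVP. Two of these values can also be read as shifts. Set against B3LYP-D3(BJ)/def2-SVP, B3LYP-D3(BJ)/def2-TZVP//B3LYP-D3(BJ)/def2-SVP raises the barrier, counted from the separated molecules, by 4.8 kcal/mol; both barriers are in electronic energy in the gas phase. In the other direction, set against B3LYP-D3(BJ)/def2-SVP, PBE0-D3(BJ)/def2-SVP//B3LYP-D3(BJ)/def2-SVP lowers the barrier, counted from the separated molecules, by 6.5 kcal/mol; both barriers are in electronic energy in the gas phase.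

Last comes the surrounding medium, in four continuum treatments. In the first pair, the barrier, counted from the separated molecules, moves by 0.3 kcal/mol on the way from the gas phase into a conductor-like polarizable continuum model of acetonitrile, at B3LYP-D3(BJ)/def2-SVP, in electronic energy: the two values count as about the same, and the barrier, counted from the separated molecules, falls by 1.1 kcal/mol on the way from the gas phase into the SMD (solvation model based on density) continuum model of acetonitrile, at B3LYP-D3(BJ)/def2-SVP, in electronic energy. In the second pair, the barrier, counted from the separated molecules, moves by 0.2 kcal/mol on the way from the gas phase into a conductor-like polarizable continuum model of toluene, at B3LYP-D3(BJ)/def2-SVP, in electronic energy: the two values count as about the same, and the barrier, counted from the separated molecules, moves by 0.5 kcal/mol on the way from the gas phase into the SMD (solvation model based on density) continuum model of toluene, at B3LYP-D3(BJ)/def2-SVP, in electronic energy: the two values count as about the same.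

Where does the step lead? The step shows a reaction energy of -50.1 kcal/mol at ωB97M-V/def2-TZVP//B3LYP-D3(BJ)/def2-SVP in the gas phase, in electronic energy, between the minima at the two ends of the path. The path shows a reaction energy of -49.4 kcal/mol at B3LYP-D3(BJ)/def2-SVP in the gas phase, in electronic energy, between the minima at the two ends of the path.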